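Let me read the reactant as drawn: `[H]/N=[C:8](/[C:1](N)=[O:2])[C:7](C)=O`. C8 is an imine carbon, doubly bonded to a nitrogen that bears a hydrogen. It holds two carbonyl groups. On one side sits C1, the carbon of a primary amide, with its oxygen O2 and an amino group. On the other side sits C7, the carbon of an acetyl group, with a methyl group and its own oxygen.

Now the product: `C[C:7](=O)[O:2][C:1](N)=[C:8]=N`. The acetyl group has moved. C7-O2 forms. C8-C7 breaks. As drawn, C1-C8 rises to a double bond and C1-O2 drops to a single bond. C8 ends up in a cumulated unit between C1 and nitrogen. The atoms O2, C1, C8 and C7 make up the ring of four reacting atoms at the transition state. I commit to that picture and move on.

What would one expect from the structures alone? The forecaster reasoned that an acyl shift through so tight a ring should cost a great deal. It reasoned also that the product should give up the conjugation of imine, ketone and amide, so the step should run uphill. The forecaster pictured O2 as the nucleophile and C7 as the electrophile, so that the new bond would start while the old one was still largely intact. Only once C7 had become roughly tetrahedral would the bond to C8 be expected to let go. The forecaster thought of this as an addition-like phase and then an elimination-like phase over a single saddle, which it counted as two stages. An uphill step should, the forecaster argued, put the saddle point late on the path.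

Now I walk the path. Two conventions come before any number. For the energies, what follows is electronic energy at B3LYP-D3(BJ)/def2-SVP in the gas phase wherever nothing else is named, with each barrier counted from the minimum at the reactant end of the path. For the bonds, the bond orders are of Wiberg's kind, in the IAO basis.

I stop once on the climb and look at the two bonds on C7, the one to O2 and the one to C8. There, at 25% of the stretch of the path in which the bonds change the electronic energy at B3LYP-D3(BJ)/def2-SVP in the gas phase is 35.7 kcal/mol above the minimum at the reactant end of the path, with C7-O2 at 2.15 Å (bond order 0.12), C8-C7 at 1.86 Å (0.71).

Next I want the top of the path, with the same two bonds in view. The calculation finds that at 77% of that stretch the energy is 64.4 kcal/mol, with C7-O2 at 1.54 Å (bond order 0.70), C8-C7 at 2.47 Å (0.16).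

Where does this top sit within the bond changes? The blind forecast that the transition state would be late holds: judged by how far the bond changes have come, the transition state is late.

How high is it? From the reactant minimum I get a 64.4 kcal/mol barrier in electronic energy above the minimum at the reactant end of the path at B3LYP-D3(BJ)/def2-SVP in the gas phase. A single point on the same geometry yields a 62.5 kcal/mol barrier in electronic energy above the minimum at the reactant end of the path at ωB97M-V/def2-TZVP//B3LYP-D3(BJ)/def2-SVP in the gas phase. On the height, the blind forecast of 45.0 kcal/mol for the barrier in electronic energy above the minimum at the reactant end of the path at B3LYP-D3(BJ)/def2-SVP in the gas phase was 19.4 kcal/mol too low.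

Then the sequence of the two bonds on C7. C8-C7 reaches half of its change at 49% of the stretch of the path in which the bonds change. C7-O2 reaches half of its change at 61% of that stretch. As for which goes first, the blind forecast that C7-O2 would change before C8-C7 along the path has the numbers leaning against it: they put C8-C7 ahead, though not by enough on every measure for a firm call.

One question is left, the shape of the path. The forecast that the path would run in two stages does not hold: along the path the bonds change in one stage.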